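A: First look at the structures: `[H]/N=[C:6](\C)[C:8](=C)[C:9](C)=[O:7]>>[H]/N=[C:6](\C)[O:7][C:9](C)=[C:8]=C`. The forecaster thought of a shift of one carbon across a three-atom unit.

B: Read me what the drawings show.

A: In the reactant C6 carries the nitrogen and a methyl group, and it sits on C8. C8 bears a terminal methylene and C9, and C9 holds O7 and a methyl group. C6-O7 forms and C8-C6 breaks. C9-O7 drops to a single bond and C9-C8 rises to a double bond.

B: What path did the forecaster picture?

A: The forecaster pictured a four-membered arrangement with C6 bridging C8 and O7. Both bonds to C6 would be partial at that point.

B: How high should that lie?

A: The forecaster expected a barrier above ordinary pericyclic values. It reasoned that a thermal suprafacial shift of this kind would be orbital-unfavorable. It judged that the migrating carbon would have no easy pseudopericyclic shortcut.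

B: And the nitrogen lone pair?

A: To the forecaster it could not assist much, since it would lie in plane.

B: What of the shape at the top?

A: The forecaster expected a symmetric-looking bridged structure with little driving force in either direction. A central transition state should come from that. Both partial bonds should be stretched. The forecaster reasoned that C6-O7 would be slightly shorter than C8-C6 because oxygen is smaller.

B: Energies, then.

A: What follows is electronic energy at M06-2X/def2-TZVP on geometries from B3LYP-D3(BJ)/def2-SVP in the gas phase wherever nothing else is named, with each barrier counted from the minimum at the reactant end of the path. The saddle point of this shift carries a single imaginary frequency of 738i cm-1. The climb to it comes out as an 83.0 kcal/mol barrier in electronic energy above the minimum at the reactant end of the path at M06-2X/def2-TZVP//B3LYP-D3(BJ)/def2-SVP in the gas phase. The blind forecast of 40.0 kcal/mol for the barrier in electronic energy above the minimum at the reactant end of the path at M06-2X/def2-TZVP//B3LYP-D3(BJ)/def2-SVP in the gas phase was 43.0 kcal/mol too low.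

B: Which bonds stretch in that mode?

A: C6-O7 makes up 61% of the stretching of the two forming and breaking bonds in the imaginary mode, and C8-C6 makes up 39% of the stretching of the two forming and breaking bonds in the imaginary mode.

B: Now the distances, bond by bond.

A: The new bond ends the path with a C6-O7 distance of 1.38 Å at the product end of the path. Beside that stands a C6-O7 distance of 1.74 Å at the transition state. The forecast of 1.95 Å for C6-O7 was 0.21 Å too long.

B: And the bond that goes?

A: It begins with a C8-C6 distance of 1.51 Å at the reactant end of the path, and the saddle point stretches it to a C8-C6 distance of 2.06 Å at the transition state. As for the breaking bond, the forecast of 2.05 Å for C8-C6 was 0.01 Å too short, which counts as a hit.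

B: How far has each bond come in electronic terms?

A: The bond orders are of Wiberg's kind, in the IAO basis and the charges are IAO charges, at B3LYP-D3(BJ)/def2-SVP. The calculation reports a C6-O7 bond order of 0.52 at the transition state and a C8-C6 bond order of 0.41. Around C9 the same structure has a C9-C8 bond order of 1.28 and a C9-O7 bond order of 1.43.

B: Where do the charges sit?

A: The migrating carbon shows a charge of 0.19 e on C6 at the reactant end of the path, then a charge of 0.32 e on C6 at the transition state. The oxygen shows a charge of -0.41 e on O7 at the reactant end of the path, then a charge of -0.33 e on O7 at the transition state. The carbon that C6 leaves shows a charge of -0.06 e on C8 at the reactant end of the path, then a charge of -0.21 e on C8 at the transition state.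

B: What then is the look of the transition state?

A: Along the path the bonds change in one stage. C6-O7 has made 54% of its change in bond order at the transition state, and C8-C6 has made 59% of its change in bond order. On average the two forming and breaking bonds stand at 57% of their change in bond order, with a synchronicity of 0.96 at the transition state. The blind forecast that the transition state would be central holds: the saddle point is central.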